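`N#C[C:4]#[N+:7][O-:6].CO/[CH:3]=[CH:1]/C=O`

Bonds to make: C4-C3 forms and O6-C1 forms. Nothing gets cut outright in this one. In the same step C3-C1 drops to a single bond and C4-N7 drops to a double bond. N7 and O6 stay joined in the drawn structures on both sides.

The whole thing, with labels: `N#C[C:4]#[N+:7][O-:6].CO/[CH:3]=[CH:1]/C=O>>CO[C@H:3]1[C:4](C#N)=[N:7][O:6][C@@H:1]1C=O`.

Now the two molecules. `N#CC#[N+][O-]` is a nitrile oxide, labelled `N#C[C:4]#[N+:7][O-:6]`. C4 is triply bonded to N7, N7 carries the formal positive charge, and O6 sits on N7 with the formal negative charge. Its one substituent is a cyano group on C4. C4 has no hydrogen: its two neighbours are the cyano carbon and N7.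

The partner is `CO/C=C/C=O`, labelled `CO/[CH:3]=[CH:1]/C=O`, an alkene drawn (E) with one substituent on each end. C3 holds a hydrogen and a methoxy group, attached through the methoxy oxygen. C1 holds a hydrogen and an aldehyde group, attached through the aldehyde carbon.

The product is `CO[C@H]1C(C#N)=NO[C@@H]1C=O`, labelled `CO[C@H:3]1[C:4](C#N)=[N:7][O:6][C@@H:1]1C=O`. Walking round it: C3, C4, N7, O6, C1, then back to C3, a five-membered ring containing one nitrogen and one oxygen, side by side. The formal charges are gone, and the product is drawn neutral at every atom. Where the groups end up: the cyano group stays on C4, now a ring carbon double-bonded to the ring nitrogen N7. The methoxy group stays on C3, the ring carbon next to C4. The aldehyde group stays on C1, the ring carbon between C3 and the ring oxygen O6. C3 and C1 each keep one hydrogen and are drawn as stereocentres. The three groups themselves come through unchanged as drawn.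

For this reaction's class there is a card, counted over 40 reactions that we computed ourselves; as drawn, each is a 1,3-dipolar cycloaddition of a nitrile oxide to an alkene, and each has a path that joins its two ends; all of them pair a nitrile oxide with an (E)-1,2-disubstituted alkene, come from parent structures in which the group on the nitrile oxide's carbon and the (E) group on the beta carbon of the enal are varied, and have 9 to 11 non-hydrogen atoms in all. A barrier counts from the separated molecules; all energies are electronic, at ωB97M-V/def2-TZVP//B3LYP-D3(BJ)/def2-SVP in the gas phase. Eight of ten barriers of the card lie between 8.7 kcal/mol and 16.8 kcal/mol; the median is 11.9 kcal/mol. With each member left out in turn, the median of the others misses its barrier by 2.6 kcal/mol on the mean and comes within two kcal/mol for 45% of them. Left out in its turn, this reaction is given 11.8 kcal/mol. The barrier from the calculation itself is 18.3 kcal/mol. Against the card's middle eight tenths this barrier lies over the span's upper end. At 6.5 kcal/mol too low, the estimate's miss is larger than the card's mean error of 2.6 kcal/mol. At the saddle point, C4-C3: between 2.07 Å and 2.26 Å in eight of ten of the card's reactions, 2.17 Å by the card's estimate, 2.14 Å in the calculation; O6-C1: between 2.21 Å and 2.47 Å in eight of ten of the card's reactions, 2.35 Å by the card's estimate, 2.31 Å in the calculation. By how far its bonds have changed, this is an early transition state.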